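A: The forecaster had the drawn reaction, the list of bonds that change, the level and the medium. It had no number of the calculation. The drawing it saw was `CC(C)O[C:3]1=[C:8](Cl)[C:7](=[O:2])[C:4](=[O:10])[N:9]1C>>CC(C)O/[C:3]([C:8](Cl)=[C:7]=[O:2])=[N:9]\C.[C-:4]#[O+:10]`.

B: Walk me round the ring on the left.

A: It has five atoms: N9, C3, C8, C7 and C4. C4 stands between N9 and C7 and carries O10. C7 carries O2, C8 carries the chlorine, C3 carries the isopropoxy group and N9 carries a methyl group.

B: And on the right?

A: C4 and O10 have left as carbon monoxide, and the other atoms stay in one open chain. N9-C4 and C4-C7 both break. N9-C3 rises to a double bond, C7-C8 rises to a double bond, C4-O10 rises to a triple bond, and C8-C3 drops to a single bond.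

B: What name does the step go by?

A: As drawn, from left to right, this step is a loss of carbon monoxide from a pyrrole-2,3-dione to an imidoylketene.

B: Take the two breaking bonds. What did the forecaster make of them?

A: The forecaster reasoned that C4-C7 would be weak as a link between two carbonyl carbons. It expected this bond to be strongly stretched at the saddle point. The forecaster judged N9-C4 to be an amide bond held firm by the nitrogen lone pair, and it expected this bond to stretch by less.

B: And the height of the barrier?

A: The forecaster expected the formation of carbon monoxide and a conjugated imidoylketene to ease the barrier. It reasoned that the two breaking bonds would be only partly compensated at the saddle point, and it expected that cost to remain in the barrier.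

B: Where did it place the saddle point along the path?

A: It pictured two unequally broken bonds and a ring not yet relaxed into the ketene shape. It concluded that the transition state would be central.

B: Then let us have the calculation, beginning with the energy.

A: One convention covers the energies: energies are given in electronic energy at ωB97M-V/def2-TZVP//B3LYP-D3(BJ)/def2-SVP in the gas phase, unless something else is named, and a barrier is counted from the minimum at the reactant end of the path. For this step the calculation gives a barrier of 47.1 kcal/mol in electronic energy above the minimum at the reactant end of the path at ωB97M-V/def2-TZVP//B3LYP-D3(BJ)/def2-SVP in the gas phase. The blind forecast of 36.0 kcal/mol for the barrier in electronic energy above the minimum at the reactant end of the path at ωB97M-V/def2-TZVP//B3LYP-D3(BJ)/def2-SVP in the gas phase lies 11.1 kcal/mol under the calculated value.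

B: How do the two ends of the path compare, and how many stages lie between them?

A: The two ends are separated by a 33.7 kcal/mol reaction energy in electronic energy between the minima at the two ends of the path at ωB97M-V/def2-TZVP//B3LYP-D3(BJ)/def2-SVP in the gas phase. The path has a single stage.

B: Now the amide bond of the ring.

A: The optimised ring has N9-C4 at 1.39 Å at the reactant end of the path, and the path then reaches N9-C4 at 2.18 Å at the transition state. The forecast of 1.72 Å for N9-C4 is 0.46 Å shorter than the calculated value.

B: And the bond between the two carbonyl carbons?

A: The same ring has C4-C7 at 1.57 Å at the reactant end of the path, and the saddle point has C4-C7 at 2.26 Å at the transition state. The forecast of 2.05 Å for C4-C7 is 0.21 Å shorter than the calculated value. The forecast that N9-C4 would stretch by less than C4-C7 does not hold: N9-C4 has lengthened by more.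

B: What does the bonding look like at that point?

A: For this part, the charges are IAO charges and the bond orders are of Wiberg's kind, in the IAO basis, at B3LYP-D3(BJ)/def2-SVP. The chain atoms show a bond order of 1.67 for N9-C3 at the transition state, a bond order of 1.50 for C7-C8 and a bond order of 1.07 for C8-C3. The two carbon-oxygen bonds show a bond order of 2.36 for C4-O10 and a bond order of 1.99 for C7-O2.

B: And the charges on the atoms at the breaking bonds?

A: The departing carbon pairs C4 with a charge of 0.38 e at the reactant end of the path with C4 with a charge of 0.19 e at the transition state. The ring nitrogen pairs N9 with a charge of -0.17 e at the reactant end of the path with N9 with a charge of -0.28 e at the transition state. The ketene carbon pairs C7 with a charge of 0.29 e at the reactant end of the path with C7 with a charge of 0.42 e at the transition state.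

B: Back to the two breaking bonds: how far have they come?

A: The bond order of N9-C4 at the transition state, 0.25, and that of C4-C7, 0.24, are about the same. N9-C4 has made 78% of its change in bond order at the transition state, and C4-C7 has made 73% of its change in bond order. The two breaking bonds have made 76% of their change in bond order on average. The blind forecast that the transition state would be central does not hold: the transition state is late.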